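`COC(=O)C[N+:8](=[CH2:7])[O-:3].N#CC[CH:9]=[CH2:5]`

Student: Which bonds change in this step, and how high is its barrier?

Tutor: Start at the nitrogen N8 of the drawing, which carries a methylene group linked to a methyl ester group: `COC(=O)C[N+:8](=[CH2:7])[O-:3].N#CC[CH:9]=[CH2:5]>>COC(=O)C[N:8]1[CH2:7][C@@H:9](CC#N)[CH2:5][O:3]1`.

The step drawn here, read from left to right, is a 1,3-dipolar cycloaddition of a nitrone to an alkene.

The nitrone `[CH2:7]=[N+:8]([O-:3])CC(=O)OC` has N8 with a formal positive charge, doubly bonded to the methylene carbon C7 and singly bonded to O3, which bears a formal negative charge. The alkene `[CH2:5]=[CH:9]CC#N` ends in the methylene carbon C5. Its other alkene carbon, C9, bears one hydrogen and a cyanomethyl group. Two bonds form: C7-C9 joins the carbon end of the nitrone to the substituted alkene carbon, and O3-C5 joins the oxygen to the methylene end of the alkene. C7-N8 drops to a single bond, and C9-C5 drops to a single bond. The product `COC(=O)C[N:8]1[CH2:7][C@@H:9](CC#N)[CH2:5][O:3]1` has a five-membered ring that runs N8, C7, C9, C5, O3 and carries no formal charges. C9 is a stereocentre in this drawn ring, with the cyanomethyl group on it.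

The geometries are those optimised in the gas phase, and a solvent model enters by single-point energies on them; a barrier is counted from the separated molecules; all barriers rest on electronic energies from B3LYP-D3(BJ)/def2-SVP. The transition state computed for this step is the exo one; the endo one lies lower in energy. For this step the calculation gives a barrier of 5.6 kcal/mol in the gas phase and of 9.5 kcal/mol in a conductor-like polarizable continuum model of acetonitrile; the shift with the change of medium is +3.9 kcal/mol. With 489 steps of this class counted, the shifts centre on a median of +3.0 kcal/mol, with eight of ten inside +1.6 kcal/mol to +4.4 kcal/mol; this step is one of the counted; it lies within that span. Turning to a further step of this class, to get the barrier in the conductor-like model of acetonitrile, add 3.0 kcal/mol to the one in the gas phase; the margin on that is 1.4 kcal/mol, the farthest that the span runs from its median; no error of a continuum model is in that margin, only the spread of the shift. Carried out on this step, the rule gives 5.6 kcal/mol plus 3.0 kcal/mol, that is 8.6 kcal/mol, and the calculation in the conductor-like model of acetonitrile has 9.5 kcal/mol, so that 0.9 kcal/mol lies between the two, inside the margin; the barrier in the gas phase, left as it is, lies 3.9 kcal/mol from the value computed in the conductor-like model of acetonitrile.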